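`[O:15]=[C:2]=[CH2:4].[H]/N=[CH:12]\[NH2:7]>>[H]/N=[CH:12]\[CH2:4][C:2](=[O:15])[NH2:7]` is the first reaction and `O[CH:10]=[CH2:11].C1[NH:3][CH:8]1[OH:9]>>O[CH:10]([CH3:11])[NH:3]C[CH:8]=[O:9]` is the second. Between ketene slipping into the carbon-nitrogen single bond of formamidine and a hydroxyaziridine opening onto vinyl alcohol while it hands over its hydroxyl hydrogen, which has the higher barrier in electronic energy, and how wide is the gap between them once it is told in free energy?

Start with the ketene reaction. Its small partner is ketene, `[O:15]=[C:2]=[CH2:4]`, three heavy atoms in a row: the methylene carbon C4, the central carbon C2 and the oxygen O15, with a double bond on either side of C2. The other partner is formamidine, `[H]/N=[CH:12]\[NH2:7]`. Its carbon C12 holds one hydrogen, a double bond to an imine nitrogen that has a hydrogen of its own, and a single bond to the amino nitrogen N7. Neither molecule has a ring. Two bonds form and one breaks. C4-C12 forms, which ties the methylene end of ketene to the amidine carbon. C2-N7 forms, which puts the amino group on the carbonyl carbon. N7-C12 breaks, and the amino group leaves the carbon it started on. C4-C2 drops to a single bond. At the transition state four of the five named atoms form a ring, and a bond that changes only in its computed order, C2-O15, lies outside it. The product is `[H]/N=[CH:12]\[CH2:4][C:2](=[O:15])[NH2:7]`, an open chain: a primary amide at one end, the imine group untouched at the other, and the methylene C4 between them. What is there at the end and was absent at the start is the amide group and a carbon-carbon link to C12; the two carbons of ketene now sit between N7 and C12. Every hydrogen stays on the atom that held it at the start.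

Now the second reaction. Vinyl alcohol, `O[CH:10]=[CH2:11]`, has a carbon-carbon double bond between C10, which bears a hydroxyl group and one hydrogen, and the methylene end C11. Its partner `C1[NH:3][CH:8]1[OH:9]` is an aziridine, a ring of three atoms made of the nitrogen N3, the carbon C8 and an unlabelled methylene carbon. N3 bears a hydrogen, and C8 bears a hydrogen and the hydroxyl group made of O9 and H9. Two bonds form and two break. C10-N3 forms, which joins the ring nitrogen to the oxygen-bearing carbon of the alkene. C11-H9 forms, which turns the methylene end into a methyl group. O9-H9 breaks, and N3-C8 breaks, which opens the aziridine. C8-O9 rises to a double bond and C10-C11 drops to a single bond. The reacting atoms form a ring of six atoms at the transition state. The product `O[CH:10]([CH3:11])[NH:3]C[CH:8]=[O:9]` is again an open chain: an aldehyde at C8, a secondary amine at N3, and at C10 a carbon that holds hydroxyl, methyl, hydrogen and the nitrogen. New at the end are the aldehyde group and the methyl group; gone are the small ring, the alkene and the hydroxyl group on C8.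

The drawings have several things in common. In each, two small molecules join into one chain, a carbon-nitrogen single bond is given up and another is made, a carbon-carbon double bond becomes single, and the product carries a carbonyl group. They part in much else. The carbonyl group of the amide was already there in ketene, while the aldehyde of the second reaction comes from a hydroxyl-bearing carbon. The first reaction makes a carbon-carbon bond and the second makes a carbon-hydrogen bond in its place. The second reaction starts with a three-membered ring and two hydroxyl groups, the first with neither. At the transition state the ring has four atoms in the first reaction and six in the second.

Reading the lists of bonds for where the hydrogens go, one or more of the bonds that form or break in the second reaction end at a hydrogen atom, in the first reaction none does; both start from two molecules and end as one. Each barrier is counted from the separated molecules; all stand at ωB97M-V/def2-TZVP on geometries from B3LYP-D3(BJ)/def2-SVP in the gas phase. A frequency calculation at B3LYP-D3(BJ)/def2-SVP gives the zero-point and thermal terms; the temperature is 298.15 K. From electronic energy to free energy, the first reaction's barrier in kcal/mol reads 45.7 (electronic energy), 47.7 (zero-point energy added), 46.3 (enthalpy), 59.1 (free energy, harmonic, 1 atm), 57.4 (free energy, low modes after Grimme, 1 M). The second reaction's barrier in kcal/mol: electronic energy 42.6; with zero-point energy 41.2; enthalpy 40.6; free energy (harmonic, 1 atm) 52.8; free energy (low modes after Grimme, 1 M) 51.1. At 298.15 K a move of the standard state from 1 atm to 1 M takes 1.9 kcal/mol (RT ln 24.46) off both free-energy barriers: two molecules become one saddle point in each reaction. The low modes' treatment after Grimme moves the first reaction's barrier by about +0.2 and the second's by about +0.3 kcal/mol in the last step, apart from the standard state.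

For the ketene and the amidine, whose changing bonds leave every hydrogen where it is, among the 346 reactions from two molecules with no hydrogen among the atoms whose bonds form or break, whose changing bonds close a ring of four, the zero-point step has a median of +1.3 and its first and last tenth at +0.5 and +2.3 kcal/mol: the first reaction's, +2.0 kcal/mol, lies between these two tenths. With the hydroxyl hydrogen H9 going over to C11, -1.4 kcal/mol is the second reaction's zero-point step; the 118 reactions from two molecules, where a hydrogen goes from oxygen to carbon, have a median of -1.0, with the first tenth at -2.0 and the last at +0.8 kcal/mol: it lies between the two tenths. Set the ketene insertion beside the aziridine opening: with zero-point energy the second reaction's barrier changes by -1.4 and the first reaction's by +2.0 kcal/mol: the lower step, by 3.4 kcal/mol, is the second reaction's. Counted off the drawings, the ketene and the amidine carry six bonds to hydrogen between them, the vinyl alcohol and the aziridinol nine; above 2,500 cm-1 the first reaction has six modes in the two separate molecules and six at the saddle point, the second nine and eight; in both the first count equals the number of bonds to hydrogen atoms; O9-H9, the one bond to hydrogen that breaks in the second reaction, stands beside one such mode that is missing at its saddle point; the first reaction has no bond to hydrogen that breaks and keeps every such mode. O9-H9 breaks in the aziridine opening, and of the two zero-point steps the modes above 2,500 cm-1 give -0.1 in the first reaction and -6.0 kcal/mol in the second, 5.9 kcal/mol apart, the lower in the second reaction; all other modes together give +2.1 in the first and +4.6 kcal/mol in the second. In our pair of a ketene insertion and a ring opening that passes H9 along, as in 72 of 100 pairs of this kind, the reaction with a hydrogen among the atoms whose bonds form or break has the lower zero-point step. The modes above 2,500 cm-1 are the stretches of the bonds to hydrogen; in the second reaction the hydrogen whose bond breaks has no such stretch at the saddle point, and that stretch's zero-point energy comes off the barrier. For the ketene insertion against the aziridine opening, in electronic energy the first reaction's barrier is the higher by 3.1 kcal/mol, in free energy (low modes after Grimme, 1 M) by 6.3 kcal/mol: the gap has grown by 3.2 kcal/mol.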